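Study note on one step, drawn as `C[N+:8](C)([CH2:9][C:6](C1CCC1)=[CH2:2])[O-:1]>>C[N:8](C)[O:1][CH2:2][C:6](C1CCC1)=[CH2:9]`.

The forecaster thought of one cyclic event on seeing these structures. As drawn, from left to right, this step is a [2,3]-Meisenheimer rearrangement of an allylic amine oxide.

Reading the drawing for myself: N8 carries two methyl groups, the oxygen O1 and the methylene carbon C9, with a formal plus on N8 and a formal minus on O1. C9 is joined to C6, and C6 carries a cyclobutyl group and a double bond to the terminal methylene carbon C2. The ring has four carbons, and none of its bonds changes as drawn. C2-O1 forms and C9-N8 breaks. C2-C6 drops to a single bond, and C6-C9 rises to a double bond. The product drawing has no formal charge left on N8 or O1. The atoms to keep an eye on are O1, N8, C9, C6 and C2.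

The forecaster reasoned that O1 would attack C2 as C9-N8 gave way, with all five of those atoms in one cyclic transition state and no intermediate. The forecaster expected the step to be clearly exergonic because a weak nitrogen-oxygen bond with separated charges would give way to a neutral product and a strong carbon-oxygen bond, a partly mistaken premise: the formal charges do cancel, but the nitrogen-oxygen bond is kept, and it is C9-N8 that breaks. That drive should push the transition state toward the reactant side. The forecaster argued that the cyclic character would stretch both partial bonds to similar distances, and that the saddle point would sit roughly midway. It concluded that the transition state would be central despite the exergonic drive. It guessed that the breaking carbon-nitrogen bond would end up slightly longer than the forming carbon-oxygen bond. For the barrier, the forecaster judged that the unsubstituted methylene at C2 would leave the oxygen an open approach. It thought the cyclobutyl group on C6 would add only mildly to the load around the forming ring. It assumed the two methyl groups on N8 would do little beyond making the nitrogen a good leaving partner. It inferred a barrier figure from those features alone.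

Now the calculation. Energies come with one convention: unless the sentence names something else, read every energy as free energy (harmonic, 1 M) at ωB97M-V/def2-TZVP on geometries from B3LYP-D3(BJ)/def2-SVP in the gas phase and every barrier as measured from the reactant at its lowest located minimum.

How high is the climb from the amine oxide? The climb comes out as a 23.4 kcal/mol barrier in free energy (harmonic, 1 M) above the reactant at its lowest located minimum at ωB97M-V/def2-TZVP//B3LYP-D3(BJ)/def2-SVP in the gas phase. The blind forecast of 21.0 kcal/mol for the barrier in free energy (harmonic, 1 M) above the reactant at its lowest located minimum at ωB97M-V/def2-TZVP//B3LYP-D3(BJ)/def2-SVP in the gas phase proved 2.4 kcal/mol too low.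

And how do the two ends of the step compare? For the step overall there is a -11.9 kcal/mol reaction energy in free energy (harmonic, 1 M) between the reactant and the product, each at its lowest located minimum at ωB97M-V/def2-TZVP//B3LYP-D3(BJ)/def2-SVP in the gas phase.

Next the geometry, one bond at a time. Take the breaking bond, with C9-N8 at 1.53 Å at the reactant end of the path and C9-N8 at 2.15 Å at the transition state. The forecast of 2.15 Å for C9-N8 proved exactly right, which counts as a hit. The forming bond is C2-O1 at 1.43 Å at the product end of the path, set against C2-O1 at 2.21 Å at the transition state. The forecast of 2.10 Å for C2-O1 proved 0.11 Å too short, which counts as a hit. The guess that C9-N8 would be slightly longer than C2-O1 at the transition state did not hold, as it is slightly shorter.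

Now the bonding at the saddle point, and a note for later reading: charges are IAO charges and bond orders are Wiberg bond orders in the IAO basis, at B3LYP-D3(BJ)/def2-SVP. The calculation has C2-O1 with a bond order of 0.29 at the transition state and C9-N8 with a bond order of 0.36. In the carbon frame the optimised structure shows C6-C9 with a bond order of 1.38 and C2-C6 with a bond order of 1.52.

What do the charges on the reacting atoms do between the reactant and the saddle point? O1 has -0.71 e on O1 at the reactant end of the path, beside -0.47 e on O1 at the transition state. N8 pairs 0.29 e on N8 at the reactant end of the path with 0.17 e on N8 at the transition state. The methylene carbon C2 shows -0.29 e on C2 at the reactant end of the path, against -0.20 e on C2 at the transition state. Its partner C9 shows -0.16 e on C9 at the reactant end of the path, against -0.26 e on C9 at the transition state.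

How far have the two bonds come? C2-O1 stands at 29% of its change in bond order, and C9-N8 stands at 60% of its change in bond order. C9-N8 is further along than C2-O1 at the transition state, and along the path C9-N8 changes before C2-O1. On average the two forming and breaking bonds stand at 45% of their change in bond order at the transition state. The blind forecast that the transition state would be central holds: the saddle point is central.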